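`COc1ccccc1C[C:7]#[CH:9].C[S:4][OH:6]`

The bonds to be made and broken, C7-H6, C9-S4 and O6-H6, are named by their labels in the reaction `COc1ccccc1C[C:7]#[CH:9].C[S:4][OH:6]>>COc1ccccc1C/[CH:7]=[CH:9]/[S@@:4](C)=[O:6]`. The step drawn here, read from left to right, is a syn addition of a sulfenic acid to an alkyne over five centres, giving the vinyl sulfoxide. The alkyne is terminal: C9 carries one hydrogen, and C7 carries a methylene group that links it to a benzene ring. That ring has a methoxy group on the carbon next to the one bearing the methylene group. In the sulfenic acid, S4 bears a methyl group and O6, and O6 bears H6. The O6-H6 bond breaks, and H6 ends up on the internal alkyne carbon, where the C7-H6 bond forms. At the terminal alkyne carbon, the C9-S4 bond forms. C7-C9, a triple bond in the alkyne, is a double bond in the product. In the vinyl sulfoxide, S4 is bonded to C9, its methyl group and O6, which is drawn as a doubly bonded oxygen with no hydrogen on it. S4 is drawn as a stereocentre. The alkene is drawn trans, with the methylene group and S4 on opposite sides of C7-C9, and H6 and S4 stand on the same side. In this class two molecules meet at the saddle point; its barriers here are measured from the separated molecules, at B3LYP-D3(BJ)/def2-SVP, on that level's own geometries and harmonic frequencies, each gas ideal at 1 atm, 298.15 K. A Gibbs free energy of activation adds to the electronic barrier the changes in zero-point energy, thermal enthalpy and, times minus the temperature, entropy. This step has an electronic barrier of 8.1 kcal/mol; in free energy it stands at 19.2 kcal/mol: a correction of +11.1 kcal/mol. At the saddle point the two partners travel and tumble as one body; the free motion that is lost shows in the entropy term, +13.1 kcal/mol by itself. Over 338 counted steps of the class: a median correction of +10.7 kcal/mol, +9.4 kcal/mol to +12.2 kcal/mol for four in five; this step's correction lies inside that range. With only the electronic barrier of a further step in hand: add 10.7 kcal/mol, keep 1.5 kcal/mol as margin; at least four of five counted steps lay inside. Here: 8.1 kcal/mol plus 10.7 kcal/mol makes 18.8 kcal/mol, against 19.2 kcal/mol computed: 0.4 kcal/mol apart, inside the margin.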